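`C[C@H:6]1[C:3](=O)[CH:2]=[C:5]1c1ncco1>>C/[CH:6]=[C:5](\c1ncco1)[CH:2]=[C:3]=O`

`C[C@@H:6]1[C:3](=O)[CH:2]=[C:5]1c1cccnc1>>C/[CH:6]=[C:5](\c1cccnc1)[CH:2]=[C:3]=O`

One class holds both reactions shown: taken from left to right as drawn, either one is an electrocyclic ring opening of a cyclobutenone to a vinylketene.

One group separates the two drawings: the oxazol-2-yl member carries an oxazol-2-yl group, and the 3-pyridyl member carries a 3-pyridyl group in the same place. On the left of each arrow stands a four-membered carbon ring with a ketone in it and one double bond. Reading round that ring, the carbonyl carbon C3 is joined to C2, C2 to C5, C5 to C6, and C6 back to C3; C6 carries the methyl group. On the right of each arrow stands an open chain: the methyl group on C6, then C5, then C2, and C3 with its oxygen as the ketene end. In both reactions the C3-C6 bond breaks. The C2-C5 bond drops to a single bond, C3-C2 rises to a double bond, and C5-C6 rises to a double bond. On both sides of the arrow the changed group stands on C5, an atom whose bonds change, with C2 and C6 as neighbours. The oxazol-2-yl group is a five-membered ring holding oxygen and nitrogen, attached through the carbon between those two. The 3-pyridyl group is a six-membered ring holding one nitrogen, attached through a carbon one atom away from it.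

The reaction energies compared are electronic ones, for the gas phase; the structures of reactants and products were optimised once, at B3LYP-D3(BJ)/def2-SVP, and both levels use them; lower means more negative or less positive, and a lower member is named only where the two differ by more than 1.0 kcal/mol; right-hand side less left-hand side, taken between the reactant and the product, each at its lowest located minimum: that is either member's reaction energy.

At B3LYP/def2-SVP the oxazol-2-yl member shows a reaction energy of -1.7 kcal/mol, the 3-pyridyl member one of 1.3 kcal/mol; the oxazol-2-yl member's reaction energy is the lower of the two, by 3.0 kcal/mol.

At B3LYP-D3(BJ)/def2-SVP the reaction energy of the oxazol-2-yl member is -2.3 kcal/mol and that of the 3-pyridyl member 0.2 kcal/mol: a difference of 2.5 kcal/mol, and the oxazol-2-yl member lies lower.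

Subtracting the oxazol-2-yl member's reaction energy from the 3-pyridyl member's gives the energy of a formal exchange: the 3-pyridyl member's reaction forwards, the oxazol-2-yl member's backwards.

Between B3LYP/def2-SVP and B3LYP-D3(BJ)/def2-SVP the shifts in reaction energy are -0.6 kcal/mol for the oxazol-2-yl member, -1.1 kcal/mol for the 3-pyridyl member: the difference goes from +3.0 kcal/mol to +2.5 kcal/mol, a change of 0.5 kcal/mol.

Within the class (350 counted pairs from 307 reactions), by size, reaction energies shift by 0.6 kcal/mol in the median and differences change by 0.4 kcal/mol; eight in ten differences change by no more than 0.8 kcal/mol; for the 253 pairs that can be ranked at B3LYP/def2-SVP, the ranking at B3LYP-D3(BJ)/def2-SVP is the same in 238, reversed in none and too close to call in 15; this pair was itself counted.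

Looking ahead to the next pair of this class, carry the difference at B3LYP/def2-SVP over unchanged; eight times out of ten the difference at B3LYP-D3(BJ)/def2-SVP lies within 0.8 kcal/mol of that; of the 253 ranked pairs the ranking survives in 238; one reaction energy alone shifts by 0.6 kcal/mol in the median, more than the 0.4 kcal/mol of a difference but short of double; the counts compare one setting with the other and give no verdict on either level.

The rule, applied to this pair, misses by 0.5 kcal/mol, within the 0.8 kcal/mol allowed; at B3LYP/def2-SVP as at B3LYP-D3(BJ)/def2-SVP, the lower reaction energy belongs to the oxazol-2-yl member.

How often such an estimate holds was counted on some computed cases of the class; for further cases it may hold less often.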